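How high is the barrier when two joined rings have to swing past each other? We start at the board with `C[O:3][c:1]1on[c:8](-[c:5]2ccc(O)cc2)[c:2]1-[c:6]1[c:4](O)c(=O)c2ccccc2[o:7]1`, molecule A, and beside it we put `C[O:18][c:11]1ccc[cH:12][c:9]1-[n:15]1[n:10]c(CCC[OH:17])c[c:16]1-[c:14]1ccc(Cl)cc1`, molecule B. Both geometries and energies are those of the neural network potential OrbMol v2. Now we read the drawings together. Each has a five-membered ring holding neighbouring heteroatoms, joined by one single bond to a six-membered ring. In each the step is the passage of two linked aromatic rings through a common plane. The axes differ in their atoms: molecule A joins carbon C2 to carbon C6, and molecule B joins nitrogen N15 to carbon C9. In molecule A the six-membered ring holds O7 and a carbonyl group and carries a fused benzene ring; in molecule B the six-membered ring is itself a benzene ring.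

We take molecule A first and label the rim around C2-C6. Next to the axis of molecule A, C1 bears a methoxy group, C8 bears an aryl ring, C4 bears a hydroxy group and O7 is bare. The aryl ring on C8 ends in a hydroxy group at its far position. Now we bring the rings into one plane and see which atoms meet. At the saddle point C1 of molecule A faces O7 and C8 faces C4. Gas-phase electronic energy is meant, measured from the starting form. We write up a saddle point 5.7 kcal/mol above the start for molecule A. A single starting conformer stands behind each barrier. The end minus the start of molecule A is 0.1 kcal/mol, too little to call one the lower. We sketch the path as a start, a top and an end, and we put the ring angles under it. At the transition state the angle between the two ring planes of molecule A comes to 0°; it is about 55° in the first minimum and about 55° in the second minimum. We find O3 on the methoxy group of C1, and O7 in the ring. At the saddle point, where C1 of molecule A meets O7, O3···O7 is down to 2.65 Å. C8-C5 of molecule A turns as well on the way. The potential was trained to match ωB97M-V with def2-TZVPD.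

Now we turn to molecule B and label the rim around N15-C9 in the same way. Of the four atoms beside the axis of molecule B, N10 is bare, C16 bears an aryl ring, C12 bears a hydrogen and C11 bears a methoxy group. The aryl ring on C16 carries a chlorine at its far position, and the carbon next to N10 carries a short carbon chain ending in a hydroxy group. In the flat form of molecule B C16 lines up with C12, and N10 with C11. The board gets a climb of 11.2 kcal/mol to the saddle point for molecule B. We add a barrier of 9.5 kcal/mol for the way back of molecule B. The second minimum of molecule B sits 1.7 kcal/mol above the first. At the saddle point the twist of one ring against the other of molecule B comes to 1°; it is about 60° in the first minimum and about 70° in the second minimum. The torsion C16-N15-C9-C11 of molecule B is 178° at the transition state. At the axis itself we note the bond and one angle. N15-C9 of molecule B is 1.42 Å in the first minimum, 1.43 Å at the saddle and 1.42 Å in the second minimum. At the saddle point the angle N15-C9-C12 of molecule B comes to 119°; it is 121° in the first minimum and 120° in the second minimum. Along the rim we check each edge in turn. Where C16 of molecule B passes C12, C14···H12 closes to 2.22 Å at the transition state. On the edge where N10 of molecule B faces C11, the closest contact at the saddle point is N10···O18 at 2.56 Å. We follow the chain end next: H17 sits on the oxygen of the chain, and O18 is the methoxy oxygen on C11. In the first minimum the contact H17···O18 of molecule B is 2.7 Å, at the saddle point 2.2 Å, in the second minimum 4.6 Å. C16-C14 of molecule B turns as well on the way.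

We set the two climbs side by side. From molecule A to molecule B the barrier goes up by 5.5 kcal/mol. We keep the rest of each drawing in view: the fused benzene ring in molecule A, the chain and the chlorine in molecule B. These molecules differ in more than the groups next to the axis. We also mark the other single bonds between rings on each drawing. Each molecule has one computed transition state here, and others may exist.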